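I start from the drawings. The trimethylsilyl member is `C[Si](C)(C)[N:8]=[N+:4]=[N-:3].C[CH:5]=[CH2:9]>>C[Si](C)(C)[N:8]1[N:4]=[N:3][CH2:9][C@H:5]1C`. The 4-(trifluoromethyl)phenyl member is `FC(F)(F)c1ccc([N:8]=[N+:4]=[N-:3])cc1.C[CH:5]=[CH2:9]>>C[C@@H:5]1[N:8](c2ccc(C(F)(F)F)cc2)[N:4]=[N:3][CH2:9]1`. The alkene is `[CH2:9]=[CH:5]C` both times. The azide chain runs N8, N4, N3. Two bonds form: N8-C5 closes onto the methyl-bearing carbon, and N3-C9 closes onto the methylene end. The result is a ring of five atoms with C5 and C9 joined by a single bond, and with N8-N4 likewise gone from double to single. The one thing that changes is the group on N8. That is an atom that gains a bond itself, so the change sits right at the reacting centre.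

What would one expect from the structures alone? The forecaster reasoned that propene would donate into the empty orbital of the azide. It reasoned that a ring conjugated with N8 should pull that orbital down, and that the trifluoromethyl group should pull it down further. The forecaster thought the flat ring would stay out of the way of the forming bonds. The forecaster argued that silicon would push electron density onto N8 and that the dipole would then take electrons from the alkene less willingly. It thought that the three methyl groups on silicon would get in the way next to N8, where the methyl-bearing C5 has to approach. The forecaster expected the aryl azide to have the lower barrier, by a moderate margin.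

A convention before any energy: energies are given in electronic energy at ωB97M-V/def2-TZVP//B3LYP-D3(BJ)/def2-SVP in the gas phase, unless something else is named, and a barrier is counted from the separated molecules. On the order of the two, the blind forecast that the 4-(trifluoromethyl)phenyl member would have the lower barrier holds: the barrier in electronic energy above the separated molecules at ωB97M-V/def2-TZVP//B3LYP-D3(BJ)/def2-SVP in the gas phase for the 4-(trifluoromethyl)phenyl member, 18.6 kcal/mol, is lower than that for the trimethylsilyl member, 23.0 kcal/mol. I commit to the difference next: the barrier in electronic energy above the separated molecules at ωB97M-V/def2-TZVP//B3LYP-D3(BJ)/def2-SVP in the gas phase of the trimethylsilyl member lies 4.4 kcal/mol above that of the 4-(trifluoromethyl)phenyl member. As to the size of that gap, the blind forecast of 2.5 kcal/mol for the gap by which the 4-(trifluoromethyl)phenyl member would lie below the other, both barriers taken in electronic energy above the separated molecules at ωB97M-V/def2-TZVP//B3LYP-D3(BJ)/def2-SVP in the gas phase, came out 1.9 kcal/mol too small, which counts as a hit.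

Now the saddle points. The reacting atoms form a ring of five atoms in each, and the transition state is early in both members. The group stands on N8. I ask about N8-C5 at once. In the optimised structures N8-C5 at the transition state of the 4-(trifluoromethyl)phenyl member, 2.22 Å, is longer than that bond at the transition state of the trimethylsilyl member, 2.13 Å. Then what stays put: the two members are about the same in the N3-C9 distance, the charge on C5 and the charge on C9, all at the transition state. Within the aryl member itself, N3-C9 at the transition state of the 4-(trifluoromethyl)phenyl member, 2.09 Å, is shorter than N8-C5, 2.22 Å. The silyl member shows 2.13 Å for N8-C5 and 2.10 Å for N3-C9 at the transition state of the trimethylsilyl member.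

Charges next, and a word on meaning: by bond order is meant the Wiberg bond order in the IAO basis, by charge the IAO charge, at B3LYP-D3(BJ)/def2-SVP. On the substituted nitrogen, the charge on N8 at the transition state of the 4-(trifluoromethyl)phenyl member, -0.20 e, is more positive than that at the transition state of the trimethylsilyl member, -0.45 e. At the other end of the azide, the charge on N3 at the transition state of the 4-(trifluoromethyl)phenyl member, -0.14 e, is more positive than that at the transition state of the trimethylsilyl member, -0.19 e.

Where does each step end? The calculation finds that the reaction energy in electronic energy between the separate, relaxed molecules of the two sides at ωB97M-V/def2-TZVP//B3LYP-D3(BJ)/def2-SVP in the gas phase for the trimethylsilyl member, -24.4 kcal/mol, is higher than that for the 4-(trifluoromethyl)phenyl member, -31.9 kcal/mol.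

Which N8-C5 distance goes with which barrier in this pair? In this pair the lower barrier in electronic energy above the separated molecules at ωB97M-V/def2-TZVP//B3LYP-D3(BJ)/def2-SVP in the gas phase goes with the longer N8-C5 distance at the transition state.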